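Which bonds have to be made and broken in `CN(C)C(=O)[C@@H:9]([CH3:6])[O:2][CH:5]=[O:3]>>CN(C)C(=O)[CH:9]=[CH2:6].[O:2]=[CH:5][OH:3]`: is H6-O3 the new one, and are H6-C6 and C9-O2 the ones that go?

As drawn, from left to right, this step is an ester pyrolysis (syn elimination of an acid from a carboxylic or carbonic ester).

Yes: one bond forms and two break. H6 leaves C6 and passes to O3, which gives the new H6-O3 bond in place of H6-C6. C9-O2 breaks, and that separates the ester oxygen O2 from the carbon skeleton of the amide. On the left stands one molecule, `[CH3:6][C@@H:9]([O:2][CH:5]=[O:3])C(=O)N(C)C`: the formate ester of the dimethylamide of lactic acid. Its C9 carries a hydrogen, the methyl carbon C6, the ester oxygen O2 and the carbonyl carbon of the dimethylamide group, and it is a stereocentre. The formyl part is O2 bonded to C5, with C5 holding one hydrogen and a double bond to O3. On the right stand two molecules. One is `[CH2:6]=[CH:9]C(=O)N(C)C`, the dimethylamide of acrylic acid, in which C6-C9 rises to a double bond and C6 is a methylene end. The other is formic acid, `[O:2]=[CH:5][OH:3]`, in which O2-C5 rises to a double bond, C5-O3 drops to a single bond and O3 carries the former H6.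

All energies are electronic energies in the gas phase; by reaction energy is meant the difference between the separate, relaxed molecules of the two sides; the geometries come from B3LYP-D3(BJ)/def2-SVP and stay the same at both levels. At B3LYP/def2-SVP this step's reaction energy is 16.5 kcal/mol; at B3LYP-D3(BJ)/def2-SVP it is 21.3 kcal/mol: a shift of +4.8 kcal/mol. For this class (220 counted steps), the shift has a median of +4.8 kcal/mol, eight of ten from +3.9 kcal/mol to +6.5 kcal/mol; this step, one of those counted, lies inside that span. Given a further step of the class, the estimate of the reaction energy at B3LYP-D3(BJ)/def2-SVP is the value at B3LYP/def2-SVP plus 4.8 kcal/mol, allowing 1.7 kcal/mol, that span's farthest reach from its median; what the margin covers is the shift's spread among the counted steps, not the error of either level. On this step 16.5 kcal/mol plus 4.8 kcal/mol gives 21.3 kcal/mol, which is the value computed at B3LYP-D3(BJ)/def2-SVP to the tenth.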